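I begin with the forecaster's first impression of the structures. The forecaster thought of one chain with a diene at one end and a vinyl group at the other. I write the step down, labels and all: `F/[C:3](=[CH:2]\CCCC[CH:1]=[CH2:9])[CH:4]=[CH2:7]>>F[C:3]1=[CH:4][CH2:7][CH2:9][C@@H:1]2CCCC[C@@H:2]21`

Now I read it atom by atom. The diene runs C7, C4, C3, C2. The fluorine stands on C3, and it stays there on the right-hand side. The vinyl group is C1 and C9, with C9 as its terminal methylene. Four methylene carbons link C2 to C1. That settles the connectivity, and I move on to the bonds. Two bonds form: C2-C1 and C7-C9. C3-C4 rises to a double bond. C2-C3, C4-C7 and C1-C9 each drop to a single bond. The product as drawn holds two six-membered rings that share one bond.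

The step drawn here, read from left to right, is an intramolecular Diels-Alder reaction.

Next I follow the forecaster, one guess at a time. The forecaster reasoned that both new bonds would close in one concerted step. It expected an asynchronous approach. The forecaster thought C2-C1 would stay the longer contact because each of its carbons bears an alkyl substituent and would have to pyramidalize. It expected C7-C9 to close further between its two bare methylene ends. The forecaster reasoned that the tether would hold C1 near C2 and keep the asymmetry moderate. It guessed a length for each contact on those grounds. The forecaster judged that both contacts would lie near the midpoint between a nonbonded distance and a full single bond, so it concluded that the transition state would be central.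

The barrier comes next in that reasoning. The forecaster reasoned that a neutral diene and an unactivated terminal alkene would give no strong electronic push. It thought the fluorine on C3 would perturb the diene orbitals only mildly. It expected some torsional cost in the folded chain, and it expected a fairly relaxed approach all the same. From these points the forecaster inferred a single value for the barrier.

I turn to the calculation now, and I take the geometry before any energy. The path has a single stage. The saddle point has a single imaginary frequency of 494i cm-1. The ring fusion there is cis.

I start with the contact between the substituted carbons. The optimised structure has C2-C1 at 2.33 Å at the transition state. The forecast of 2.30 Å for C2-C1 was 0.03 Å too short, which counts as a hit.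

Now the contact between the methylene ends. Here I find C7-C9 at 2.23 Å. The forecast of 2.18 Å for C7-C9 was 0.05 Å too short, which counts as a hit.

I put the two side by side. C2-C1 at the transition state, 2.33 Å, is longer than C7-C9, 2.23 Å. For scale I go to the product end of the path, with C2-C1 at 1.56 Å at the product end of the path and C7-C9 at 1.55 Å.

Distances are one measure, and I want a second. Bond orders are Wiberg bond orders in the IAO basis and charges are IAO charges, at B3LYP-D3(BJ)/def2-SVP. The new bonds carry a bond order of 0.31 for C2-C1 at the transition state and a bond order of 0.37 for C7-C9. Along the diene chain I read a bond order of 1.32 for C3-C4, a bond order of 1.47 for C2-C3 and a bond order of 1.52 for C4-C7. The vinyl group shows a bond order of 1.55 for C1-C9.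

What does the motion over the saddle look like? Of the stretching of the two forming bonds in the imaginary mode, C2-C1 makes up 41%. Its partner completes the count: of the stretching of the two forming bonds in the imaginary mode, C7-C9 makes up 59%.

How far has each new bond come at the saddle? C2-C1 has covered 31% of the way to its product bond order at the transition state. C7-C9 has covered 36% of the way to its product bond order. On average the two forming bonds stand at 34% of their change in bond order. The blind forecast that the transition state would be central does not hold: this is an early transition state.

Energies are all that remain, and I fix the convention now. Energies are given in electronic energy at B3LYP-D3(BJ)/def2-TZVP//B3LYP-D3(BJ)/def2-SVP in the gas phase and a barrier is counted from the reactant at its lowest located minimum, unless something else is named. Across the whole step the calculation has a reaction energy of -34.6 kcal/mol at B3LYP-D3(BJ)/def2-TZVP//B3LYP-D3(BJ)/def2-SVP in the gas phase, in electronic energy, between the reactant and the product, each at its lowest located minimum.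

How much does a surrounding medium move the climb? I take the first medium. At B3LYP-D3(BJ)/def2-SVP, in electronic energy, a conductor-like polarizable continuum model of acetonitrile in place of the gas phase moves the barrier, counted from the reactant at its lowest located minimum, by 0.7 kcal/mol: the two values count as about the same. At B3LYP-D3(BJ)/def2-SVP, in electronic energy, the SMD (solvation model based on density) continuum model of acetonitrile in place of the gas phase moves the barrier, counted from the reactant at its lowest located minimum, by 0.2 kcal/mol: the two values count as about the same. I take the second medium next. At B3LYP-D3(BJ)/def2-SVP, in electronic energy, a conductor-like polarizable continuum model of toluene in place of the gas phase moves the barrier, counted from the reactant at its lowest located minimum, by 0.4 kcal/mol: the two values count as about the same. At B3LYP-D3(BJ)/def2-SVP, in electronic energy, the SMD (solvation model based on density) continuum model of toluene in place of the gas phase moves the barrier, counted from the reactant at its lowest located minimum, by 0.1 kcal/mol: the two values count as about the same.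

Last comes the height of the barrier itself, method by method. One set of structures, the saddle point and the minima on both sides as optimised at B3LYP-D3(BJ)/def2-SVP, gives a barrier in electronic energy above the reactant at its lowest located minimum in the gas phase of 20.2 kcal/mol at B3LYP-D3(BJ)/def2-SVP, 24.2 kcal/mol at M06-2X/6-311+G(d,p), 25.7 kcal/mol at M06-2X/def2-TZVP, 27.3 kcal/mol at ωB97X-D/def2-TZVP and 23.8 kcal/mol at B3LYP-D3(BJ)/def2-TZVP. The blind forecast of 24.0 kcal/mol for the barrier in electronic energy above the reactant at its lowest located minimum at B3LYP-D3(BJ)/def2-TZVP//B3LYP-D3(BJ)/def2-SVP in the gas phase was 0.2 kcal/mol too high, which counts as a hit. On the same geometries the more reliable ωB97M-V/def2-TZVP gives this step a barrier of 26.3 kcal/mol and a reaction energy of -43.6 kcal/mol.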